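The bonds to be made and broken in `FC(F)(F)C[CH2:3][N+:2]#[C-:9]>>FC(F)(F)C[CH2:3][C:9]#[N:2]` are two: C3-C9 forms and C3-N2 breaks. The step drawn here, read from left to right, is a rearrangement of an isocyanide to a nitrile.

The left-hand structure is built on a three-carbon chain. Its terminal carbon carries three fluorine atoms and forms the trifluoromethyl group, the middle carbon is a methylene, and the remaining carbon, C3, is a second methylene. C3 holds the isocyano group through N2. That group consists of N2 and C9, joined by a triple bond, with a formal positive charge on N2 and a formal negative charge on C9. N2 has two neighbours, C3 and C9, while C9 stands at the end of the molecule and has N2 as its single neighbour.

The right-hand structure holds the same atoms: four carbons, four hydrogens, three fluorines and one nitrogen. The two molecules are isomers. Here C3 carries the cyano group through C9. N2 and C9 are again joined by a triple bond, now with N2 at the end of the molecule and C9 between C3 and N2. No formal charge is drawn anywhere in this structure.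

One molecule enters the equation and one leaves it, and no second reagent is drawn. The reacting atoms are three: C3, N2 and C9. C3 exchanges one neighbour for another, starting on N2 and ending on C9, while N2 and C9 stay bonded to each other. The two hydrogens on C3 and the methylene beside it appear on both sides of the arrow. C3 has four neighbours in each structure and carries no formal charge in either. The trifluoromethyl group sits on the methylene next to C3, two bonds away from it, and none of the reacting atoms bears a fluorine. Neither N2 nor C9 carries any group besides C3 and each other. Neither molecule contains a ring.

A bond's progress is the share made of its change in Wiberg bond order from end to end of the path; the energies, electronic, in the gas phase, at B3LYP-D3(BJ)/def2-SVP, count from the minimum at the reactant end of the path. 43.9 kcal/mol is the barrier, -20.6 kcal/mol the reaction energy. The saddle point in numbers: C3-C9 1.79 Å (bond order 0.55) and C3-N2 1.84 Å (bond order 0.46). On the mean the two forming and breaking bonds have come 54% of their way at the saddle point; the 195 steps of its class computed alike show a median of 61%, eight of ten between 53% and 62%: this step lies at the lower edge of that span, within a point of its end. Three classes computed alike, in the order of their median reaction energies, each with that median and with the median of how far the bonds have come at its saddle points: 410 steps of the kind a 1,3-dipolar cycloaddition of a nitrile sulfide to an alkene: -33.6 kcal/mol, 27%; this step's own class, 195 steps: -19.3 kcal/mol, 61%; 128 steps of the kind a loss of dihydrogen from a five-membered ring (a 1,4-elimination across the ring): +10.1 kcal/mol, 47%. In this step's class the bonds have come within 8 points of the class's median in eight of ten or more of the steps: so much to allow for on a next step of the class. At the more reliable ωB97M-V/def2-TZVP the median reaction energy for the 1,3-dipolar cycloaddition of a nitrile sulfide to an alkene would be about -44 kcal/mol in place of -33.6 kcal/mol.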